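I start with the drawn reactant, `CC[C@H:1]1[C:9](=O)[CH:3]=[C:7]1Cl`. It is a four-membered ring. Its ring atoms are C1, C9, C3 and C7, in that order around the ring. C1 carries the ethyl group and one hydrogen, and it is the single stereocentre. C9 carries the carbonyl oxygen. C3 carries one hydrogen. C7 carries the chlorine. C3 and C7 share the ring double bond. So C1 stands between the carbonyl carbon and the chlorine-bearing carbon, and C3 bridges those same two carbons on the far side of the ring.

Now the bonds. C9-C1 breaks, and that opens the ring. C9-C3 rises to a double bond. C9 keeps its oxygen, so a ketene end appears there. C7-C1 rises to a double bond. C3-C7 drops to a single bond. I write the change for the first path as `CC[C@H:1]1[C:9](=O)[CH:3]=[C:7]1Cl>>CC/[CH:1]=[C:7](/Cl)[CH:3]=[C:9]=O`. The open chain runs C1, C7, C3, C9 and ends in the oxygen.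

Here comes the fork. The same bonds change on both paths. The two paths differ in the geometry of the new C7-C1 double bond: one ends at the E-alkene `CC/[CH:1]=[C:7](/Cl)[CH:3]=[C:9]=O`, the other at the Z-alkene `CC/[CH:1]=[C:7](\Cl)[CH:3]=[C:9]=O`. I read the drawing of each. In the E-alkene the ethyl group and the chlorine stand on opposite sides of C7-C1. In the Z-alkene they stand on the same side. So the ethyl group has to go one of two ways as the ring opens, and the stereocentre is lost either way.

What should that choice do to the barriers? The forecaster reasoned that the E-alkene path would need the ethyl group to turn inward, toward C3 and C9. The forecaster reasoned that the Z-alkene path would let the ethyl group turn outward. It argued that the inward turn would push the methylene of the ethyl group toward the hydrogen on C3 and toward C9. It thought that the outward turn would avoid that contact. The forecaster assumed that an alkyl group would tend to turn away from the breaking bond. It judged that the chlorine on C7 would play no part in telling the paths apart. The forecaster expected that the Z-alkene path would have the lower barrier. It guessed a figure for the gap as well.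

Unless something else is named, an energy here is an electronic energy at ωB97M-V/def2-TZVP on geometries from B3LYP-D3(BJ)/def2-SVP in the gas phase, and a barrier is counted from the reactant at its lowest located minimum. The blind forecast that the Z-alkene path would have the lower barrier holds: the barrier in electronic energy above the reactant at its lowest located minimum at ωB97M-V/def2-TZVP//B3LYP-D3(BJ)/def2-SVP in the gas phase on the Z-alkene path, 26.6 kcal/mol, is lower than that on the E-alkene path, 29.9 kcal/mol. As for the size of the gap, the blind forecast of 4.0 kcal/mol for the gap by which the Z-alkene path would lie below the other, both barriers taken in electronic energy above the reactant at its lowest located minimum at ωB97M-V/def2-TZVP//B3LYP-D3(BJ)/def2-SVP in the gas phase, came out 0.7 kcal/mol too large, which counts as a hit.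

I can now place the two paths. The Z-alkene path is favoured over the E-alkene path, of the paths computed. Side by side, the barrier in electronic energy above the reactant at its lowest located minimum at ωB97M-V/def2-TZVP//B3LYP-D3(BJ)/def2-SVP in the gas phase of the Z-alkene path lies 3.3 kcal/mol below that of the E-alkene path.

I go on to the saddle points. How far along the path does each one stand? The transition state is central in both paths.

The bond that breaks joins C9 and C1. I look at those two atoms next. Charges are IAO charges and bond orders are Wiberg bond orders in the IAO basis, at B3LYP-D3(BJ)/def2-SVP. The two paths are about the same in the charge on C9 and the charge on C1, all at the transition state.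

And the two ends of the paths, the open chains themselves? The reaction energy in electronic energy between the separate, relaxed molecules of the two sides at ωB97M-V/def2-TZVP//B3LYP-D3(BJ)/def2-SVP in the gas phase on the E-alkene path, -0.4 kcal/mol, and that on the Z-alkene path, -1.0 kcal/mol, are about the same.

How far does the gap hang on the method? The barrier in electronic energy above the reactant at its lowest located minimum at B3LYP-D3(BJ)/def2-SVP in the gas phase on the E-alkene path, 26.8 kcal/mol, is higher than that on the Z-alkene path, 23.1 kcal/mol.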